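`CC[C@@H:4](C(=O)OC)[CH2:5][O:1][C:7](C)=[O:8]`

Start with the ring of six atoms at the saddle point, the reacting atoms H4, C4, C5, O1, C7 and O8, and find each of them in the reaction as drawn: `CC[C@@H:4](C(=O)OC)[CH2:5][O:1][C:7](C)=[O:8]>>CC[C:4](C(=O)OC)=[CH2:5].C[C:7](=[O:1])[OH:8]`. As drawn, from left to right, this step is an ester pyrolysis (syn elimination of an acid from a carboxylic or carbonic ester).

What can you read off the drawing? On the left, C4 carries the ethyl group, the methyl ester group, H4 and C5. C5 is a methylene carbon bound to O1, O1 is bound to C7, and C7 carries a methyl group and the double bond to O8. On the right stand two separate molecules. Which bonds change? H4-O8 forms. H4-C4 breaks, and C5-O1 breaks. C4-C5 rises to a double bond, O1-C7 rises to a double bond, and C7-O8 drops to a single bond. Look at the two oxygens: on the left O8 is the carbonyl oxygen and O1 is the link to C5; on the right O8 holds the former H4 and O1 is the carbonyl oxygen of the acid. The saddle point has the s-trans shape: the non-reacting carbonyl group on C4 has its oxygen on the side of its bond to C4 away from the forming double bond C4-C5.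

Where does that structure come from? It and the minima on both sides were optimised at B3LYP-D3(BJ)/def2-SVP in the gas phase. Every other level you meet here is a single point on those same structures. How high is the barrier at each level? What reaction energy does each level give? And how far does each barrier stand from the one at the geometry's own level?

One convention comes ahead of any energy: unless something else is named, an energy here is an electronic energy at B3LYP-D3(BJ)/def2-SVP in the gas phase and a barrier is counted from the reactant at its lowest located minimum. In the calculation, the climb to the saddle point comes out as a 41.8 kcal/mol barrier in electronic energy above the reactant at its lowest located minimum at B3LYP-D3(BJ)/def2-SVP in the gas phase. What does the next level give? Keep the basis set, and you meet a 39.9 kcal/mol barrier in electronic energy above the reactant at its lowest located minimum at B3LYP/def2-SVP//B3LYP-D3(BJ)/def2-SVP in the gas phase. Change the basis set, and the computed value is a 44.5 kcal/mol barrier in electronic energy above the reactant at its lowest located minimum at B3LYP-D3(BJ)/6-31G(d)//B3LYP-D3(BJ)/def2-SVP in the gas phase. With one further basis set you have a 40.3 kcal/mol barrier in electronic energy above the reactant at its lowest located minimum at B3LYP-D3(BJ)/def2-TZVP//B3LYP-D3(BJ)/def2-SVP in the gas phase. The last level has another functional and another basis set, and there you find a 43.9 kcal/mol barrier in electronic energy above the reactant at its lowest located minimum at ωB97X-D/6-311+G(d,p)//B3LYP-D3(BJ)/def2-SVP in the gas phase.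

Now the two sides of the reaction themselves. How far apart are they? The calculation has a reaction energy of 17.5 kcal/mol in electronic energy between the separate, relaxed molecules of the two sides at B3LYP-D3(BJ)/def2-SVP in the gas phase. In the same order of levels, you then meet a reaction energy of 10.8 kcal/mol in electronic energy between the separate, relaxed molecules of the two sides at B3LYP/def2-SVP//B3LYP-D3(BJ)/def2-SVP in the gas phase. Next stands a reaction energy of 19.6 kcal/mol in electronic energy between the separate, relaxed molecules of the two sides at B3LYP-D3(BJ)/6-31G(d)//B3LYP-D3(BJ)/def2-SVP in the gas phase. The following level gives a reaction energy of 10.6 kcal/mol in electronic energy between the separate, relaxed molecules of the two sides at B3LYP-D3(BJ)/def2-TZVP//B3LYP-D3(BJ)/def2-SVP in the gas phase. For the last level the value is a reaction energy of 13.7 kcal/mol in electronic energy between the separate, relaxed molecules of the two sides at ωB97X-D/6-311+G(d,p)//B3LYP-D3(BJ)/def2-SVP in the gas phase.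

Back to the barriers, then, and to the distance of each from the one you started with. Take the levels in the same order. With B3LYP-D3(BJ)/def2-SVP as the reference, B3LYP/def2-SVP//B3LYP-D3(BJ)/def2-SVP gives a barrier, counted from the reactant at its lowest located minimum, that is 1.9 kcal/mol lower, in electronic energy in the gas phase. Next, with B3LYP-D3(BJ)/def2-SVP as the reference, B3LYP-D3(BJ)/6-31G(d)//B3LYP-D3(BJ)/def2-SVP gives a barrier, counted from the reactant at its lowest located minimum, that is 2.7 kcal/mol higher, in electronic energy in the gas phase. Then, with B3LYP-D3(BJ)/def2-SVP as the reference, B3LYP-D3(BJ)/def2-TZVP//B3LYP-D3(BJ)/def2-SVP gives a barrier, counted from the reactant at its lowest located minimum, that is 1.5 kcal/mol lower, in electronic energy in the gas phase. For the last level, with B3LYP-D3(BJ)/def2-SVP as the reference, ωB97X-D/6-311+G(d,p)//B3LYP-D3(BJ)/def2-SVP gives a barrier, counted from the reactant at its lowest located minimum, that is 2.1 kcal/mol higher, in electronic energy in the gas phase.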